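What did the forecaster have to go on, and what was kept from it? It saw the reaction as drawn, `C[C:9](C)([CH:8]=O)[NH:6][OH:5]>>C[C:9](C)=[NH:6].O=[CH:8][OH:5]`, the list of bonds that change, and the method; no number of the calculation was before it. The drawing itself says this: in the reactant `C[C:9](C)([CH:8]=O)[NH:6][OH:5]`, C9 carries two methyl groups, the formyl carbon C8 and the nitrogen N6, and N6 carries the hydroxyl oxygen O5. In the products `C[C:9](C)=[NH:6]` and `O=[CH:8][OH:5]`, O5 sits on C8. C8-O5 forms, C9-C8 breaks, N6-O5 breaks, and C9-N6 rises to a double bond. The reacting atoms C8, C9, N6 and O5 make a ring of four.

How high should the barrier be? The forecaster reasoned that the two methyl groups would steady the developing imine carbon and that C8 would accept the oxygen readily. It reasoned that no proton transfer would be needed, since the hydroxyl hydrogen was expected to remain on O5. The forecaster thought that a four-membered arrangement with two sigma bonds breaking and one forming would be geometrically and orbitally awkward, so it expected a demanding climb.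

How far should the breaking bonds be stretched? The forecaster expected the carbon-carbon bond to be stretched considerably, and it expected the nitrogen-oxygen bond to be lengthened only moderately. Where should the saddle point stand between the two sides? The forecaster judged that bond breaking would be about evenly advanced, and its committed guess was a central transition state.

What has to be known before any number can be weighed? Whose numbers they are. Bond orders and charges are ours, at B3LYP-D3(BJ)/def2-SVP on the geometries of the RGD1 data set; the energies are that set's own, at B3LYP-D3/TZVP; the set assigned the saddle point to this reaction with a trained classifier, and it reports no path followed from it at a DFT level. On the convention: energies are given in electronic energy at B3LYP-D3/TZVP in the gas phase, unless something else is named, and a barrier is counted from the reactant as the data set optimised it on its own. On the terms: by bond order is meant the Wiberg bond order in the IAO basis, by charge the IAO charge, at B3LYP-D3(BJ)/def2-SVP on the data set's geometries.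

What are the distances in the ring? The calculation gives 1.75 Å for C8-O5 and 1.75 Å for C9-C8 and 1.93 Å for N6-O5 at the transition state. How much bonding goes with those distances? The calculation gives a C8-O5 bond order of 0.53, a C9-C8 bond order of 0.61 and an N6-O5 bond order of 0.48. The bond that becomes the imine double bond shows a C9-N6 bond order of 1.23. What share of its change has each bond made? On the breaking pair: C9-C8 has made 35% of its change in bond order, and N6-O5 has made 51% of its change in bond order. On the forming bond: C8-O5 has made 46% of its change in bond order. Over the whole ring, on average the three forming and breaking bonds stand at 44% of their change in bond order, and the calculation gives a synchronicity of 0.89 at the transition state.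

How high is the saddle point? The calculation gives a 48.9 kcal/mol barrier in electronic energy at B3LYP-D3/TZVP in the gas phase (above the reactant as the data set optimised it on its own). What lies on the product side? The calculation gives a -33.4 kcal/mol reaction energy in electronic energy at B3LYP-D3/TZVP in the gas phase (between the molecules of the two sides, each as the data set optimised it on its own). And the way back? For that direction the calculation gives a reverse barrier in electronic energy at B3LYP-D3/TZVP in the gas phase (above the separate products, each as the data set optimised it on its own) that comes to 82.3 kcal/mol.

Now the verdicts, item by item. On the carbon-carbon distance: the blind forecast of 2.00 Å for C9-C8 at the transition state came out 0.25 Å too long. On the nitrogen-oxygen distance: the forecast of 1.75 Å for N6-O5 came out 0.18 Å too short. On the place of the saddle point: the blind forecast that the transition state would be central holds: the saddle point is central. On the barrier: the blind forecast of 40.0 kcal/mol for the barrier in electronic energy at B3LYP-D3/TZVP in the gas phase (above the reactant as the data set optimised it on its own) came out 8.9 kcal/mol too low.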